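The cyclobutyl member, as drawn: `C[CH:1]=[C:7]=O.C1CC([CH:5]=[O:8])C1>>C[C@@H:1]1[C:7](=O)[O:8][C@@H:5]1C1CCC1`. The 3,5-difluorophenyl member, as drawn: `C[CH:1]=[C:7]=O.Fc1cc(F)cc([CH:5]=[O:8])c1>>C[C@H:1]1[C:7](=O)[O:8][C@H:5]1c1cc(F)cc(F)c1`. Read from left to right, both reactions drawn here are of one class: each is a [2+2] cycloaddition of a ketene with a carbonyl compound to a beta-lactone.

Same in both reactions: the ketene, whose C1 carries a methyl group and one hydrogen and is double-bonded to C7, while C7 also holds a doubly bonded oxygen that takes no new bond. Same too: the aldehyde group of the partner, with C5 double-bonded to O8 and carrying one hydrogen. In each reaction C1-C5 forms and C7-O8 forms. C1-C7 drops to a single bond, and C5-O8 drops to a single bond. Nothing leaves either molecule: every atom of both partners ends up in the product.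

The one change is the group on C5, so it sits directly on an atom that gains a bond. In the cyclobutyl member that group is a saturated carbocycle joined through one ring carbon. That ring has four carbons. In the 3,5-difluorophenyl member it is a benzene ring joined through one ring carbon, with a fluorine on each of the two positions meta to that carbon.

Each product is a beta-lactone. Its ring has four atoms. The ring runs C1, C7, O8, C5, with the methyl group on C1, the carbonyl oxygen on C7 and the varied group on C5. Both products are drawn with a defined configuration at C1 and at C5.

The geometries come from B3LYP-D3(BJ)/def2-SVP for both levels; the two barriers have one kind of zero: the separated molecules; all barriers here are electronic energies in the gas phase; which barrier is the lower is said only for gaps over 1.0 kcal/mol.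

The cyclobutyl member's barrier stands at 18.6 kcal/mol and the 3,5-difluorophenyl member's at 18.8 kcal/mol at B3LYP-D3(BJ)/def2-SVP; at 0.2 kcal/mol apart the two are too close to call.

The cyclobutyl member comes to a barrier of 22.6 kcal/mol at ωB97M-V/def2-TZVP, the 3,5-difluorophenyl member to one of 24.3 kcal/mol; the cyclobutyl member's is the lower by 1.7 kcal/mol.

The change from B3LYP-D3(BJ)/def2-SVP to ωB97M-V/def2-TZVP moves the cyclobutyl member's barrier by +4.0 kcal/mol and the 3,5-difluorophenyl member's by +5.5 kcal/mol; with its sign, as the 3,5-difluorophenyl member's barrier less the cyclobutyl member's, the gap reads +0.2 kcal/mol and then +1.7 kcal/mol: a move of 1.5 kcal/mol.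

Across 461 counted pairs of 357 reactions in this class, barriers move by 4.7 kcal/mol in the median, gaps by 0.7 kcal/mol, each taken without its sign; in eight of ten pairs the gap moves by 1.5 kcal/mol at most; the order that is called at B3LYP-D3(BJ)/def2-SVP, in 338 pairs, stands at ωB97M-V/def2-TZVP in 306, is turned round in 4 and is too close to call in 28; this pair is one of those counted.

When a further pair of the class is taken up, the gap at B3LYP-D3(BJ)/def2-SVP stands for the gap at ωB97M-V/def2-TZVP, give or take 1.5 kcal/mol in eight cases of ten; a single barrier is another matter: its median move, 4.7 kcal/mol, is at least twice the gap's, 0.7 kcal/mol; how true either level is lies outside these numbers.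

The gap of this pair moves by 1.5 kcal/mol, which lies within the 1.5 kcal/mol of eight in ten; at B3LYP-D3(BJ)/def2-SVP the two are too close to call; at ωB97M-V/def2-TZVP the cyclobutyl member has the lower barrier.

How often such an estimate holds was counted on some computed cases of the class; for further cases it may hold less often.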